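`COC[CH-:3][S@+:8](C)[C:5](C)(C)[CH3:7]`

Bonds to make and break, H7-C3, H7-C7 and C5-S8, all in one drawing: `COC[CH-:3][S@+:8](C)[C:5](C)(C)[CH3:7]>>COC[CH2:3][S:8]C.C[C:5](C)=[CH2:7]`. As drawn, from left to right, this step is an alpha',beta elimination of a free sulfonium ylide over five centres, the ylide carbon taking the beta hydrogen, giving an alkene and a sulfide.

The reactant `COC[CH-:3][S@+:8](C)[C:5](C)(C)[CH3:7]` is one molecule, neutral overall, with two formal charges on adjacent atoms. C3 carries the minus and S8 the plus, with C3 bonded to S8. C3 bears one hydrogen of its own and a methoxymethyl group. S8 bears a methyl group and a tert-butyl group, and it is drawn with a defined configuration. In the tert-butyl group, C5 is the quaternary carbon bonded to S8. C7 is one of its three methyl carbons, and H7 is one of the three hydrogens on C7. The five centres are C3, S8, C5, C7 and H7.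

The product side has two molecules. The sulfide `COC[CH2:3][S:8]C` contains the new bond: H7-C3 forms, and C3 now carries two hydrogens, the former H7 among them, and no charge. C5-S8 breaks, and S8 in the sulfide has no formal charge and is not a stereocentre. The alkene `[CH2:7]=[C:5](C)C` comes from the tert-butyl group. H7-C7 breaks, and C7-C5 rises to a double bond. C7 is the terminal methylene carbon of the alkene, and C5 bears two methyl groups.

The geometries, the harmonic frequencies and the energies all come from one level, B3LYP-D3(BJ)/def2-SVP in the gas phase; a reaction energy here is the product side's energy less the reactant side's, taken between the separate, relaxed molecules of the two sides; in this class one molecule becomes two; each species counts as an ideal gas at 1 atm, 298.15 K. This step's reaction energy is -25.7 kcal/mol in electronic energy and -39.9 kcal/mol in free energy: a correction of -14.2 kcal/mol. One molecule ends as two, so vibration has turned into free motion: the entropy term alone comes to -13.2 kcal/mol; zero-point energy and thermal enthalpy make up the other -1.0 kcal/mol of the correction. Whatever the class, over 8,144 computed steps in which one molecule becomes two, the largest with 24 non-hydrogen atoms, the median of the corrections is -15.1 kcal/mol and four in five fall between -17.1 kcal/mol and -13.3 kcal/mol; so a step of no known class is estimated by its electronic reaction energy less 15.1 kcal/mol, with 2.0 kcal/mol as the margin. The margin is too narrow for some kinds of splitting, though, which take off about 18 kcal/mol. Set apart as this class, 50 counted steps show a median correction of -12.9 kcal/mol, with -13.6 kcal/mol to -11.8 kcal/mol for four in five; the step told here stands under that range. The class's rule gives a further step's reaction energy in free energy as its electronic reaction energy less 12.9 kcal/mol, give or take 1.1 kcal/mol, that range's farthest reach from its median; what the margin covers is the correction's spread, not the error of a reaction energy. The coarser rule, worked on this step, gives -40.8 kcal/mol where the calculation has -39.9 kcal/mol: 0.9 kcal/mol apart, inside the coarser rule's margin of 2.0 kcal/mol. Worked with the class's median, -25.7 kcal/mol less 12.9 kcal/mol comes to -38.6 kcal/mol, 1.3 kcal/mol from the computed -39.9 kcal/mol, outside the class's margin of 1.1 kcal/mol; here the coarser rule comes nearer.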